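`CC(C)[C:3]([CH-:5][N+:9](C)=[CH2:6])=[C:7](C)[CH3:8]`

H8-C6 is the bond to make and H8-C8 the bond to break in `CC(C)[C:3]([CH-:5][N+:9](C)=[CH2:6])=[C:7](C)[CH3:8]>>CC(C)/[C:3](=[CH:5]/[N:9](C)[CH3:6])[C:7](C)=[CH2:8]`. The step drawn here, read from left to right, is a [1,6] shift of hydrogen from a methyl group, cis to the dipole on the far carbon of the vinyl group, to the methylene end of a vinyl azomethine ylide, giving an N-methyl-1-aminodiene.

What is the molecule on the left? It is an open-chain ylide with formal charges on two neighbouring atoms: C5, a carbon with one hydrogen, carries the negative charge, and N9 carries the positive charge. N9 bears a methyl group and is double-bonded to C6, a methylene carbon. C5 is also bonded to C3, and C3 is double-bonded to C7. C3 bears an isopropyl group. C7 bears two methyl groups, and C8, the carbon that holds H8, is one of them.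

What is the molecule on the right? It is a neutral aminodiene with no formal charges. N9 is a dimethylamino nitrogen on C5, and C6 is one of its two methyl groups. C8 is a methylene end on C7, which bears one methyl group.

Which other drawn bonds change? C7-C8 rises to a double bond, and C3-C5 rises to a double bond. C7-C3 drops to a single bond, and N9-C6 drops to a single bond. H8 passes from C8 to C6.

Reaction energies are differences between the reactant and the product, each at its lowest located minimum; electronic energies in the gas phase are used throughout; the two levels differ in how the energy is computed, not in the structures: the geometries are those of B3LYP-D3(BJ)/def2-SVP. From B3LYP-D3(BJ)/def2-SVP to ωB97M-V/def2-TZVP this step's reaction energy goes from -21.6 kcal/mol to -24.6 kcal/mol; the shift is -3.0 kcal/mol. Within the class, over 127 counted steps, the median shift is -4.5 kcal/mol, with eight of ten between -5.7 kcal/mol and -3.3 kcal/mol; this step is among those counted and lies over that span. With a further step of this class in hand, the estimate of the reaction energy at ωB97M-V/def2-TZVP is the value at B3LYP-D3(BJ)/def2-SVP less 4.5 kcal/mol; 1.2 kcal/mol is the margin, as far as that span reaches from the median; the margin is on the shift between the two levels alone, not on how accurate either level is. Worked on this step, -21.6 kcal/mol less 4.5 kcal/mol makes -26.1 kcal/mol; the calculation at ωB97M-V/def2-TZVP has -24.6 kcal/mol, 1.5 kcal/mol away, outside the margin; if the 4.5 kcal/mol is left out, the gap comes to 3.0 kcal/mol.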